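`COC(=O)[C:2](C(=O)OC)=[N+:8]=[N-:4].c1coc([C:1]#[CH:6])c1`

Two ester groups sit on C2, the carbon at one end of the diazo unit in `COC(=O)[C:2](=[N+:8]=[N-:4])C(=O)OC`. N8 is next to C2 and carries the formal positive charge, while N4 is the outer nitrogen and carries the formal negative charge. In the partner `[CH:6]#[C:1]c1ccco1`, the furan ring sits on C1 of the alkyne, and C6 bears a hydrogen. As drawn, the reaction is `COC(=O)[C:2](C(=O)OC)=[N+:8]=[N-:4].c1coc([C:1]#[CH:6])c1>>COC(=O)[C:2]1(C(=O)OC)[N:8]=[N:4][C:1](c2ccco2)=[CH:6]1`. Two bonds form, C2-C6 and N4-C1, so a five-membered ring closes through C2, N8, N4, C1 and C6. In the product, C2-N8 drops to a single bond, and C2 is bonded to the two ester carbons, N8 and C6. The alkyne carbons C1 and C6 are joined by a double bond there. The furan ring and both ester groups appear unchanged on the two sides of the arrow.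

As drawn, from left to right, this step is a 1,3-dipolar cycloaddition of a diazo compound to an alkyne.

What is the height of the barrier for this step? Which number belongs to which kind of energy? From which point on the path is the climb counted?

For what comes next, the level is ωB97M-V/def2-TZVP//B3LYP-D3(BJ)/def2-SVP in the gas phase, the energies are given in electronic energy and a barrier is counted from the separated molecules, unless something else is named. On that footing, the saddle point stands at an 18.3 kcal/mol barrier in electronic energy above the separated molecules at ωB97M-V/def2-TZVP//B3LYP-D3(BJ)/def2-SVP in the gas phase. The first correction brings an 18.9 kcal/mol barrier in electronic energy with zero-point energy above the separated molecules at ωB97M-V/def2-TZVP//B3LYP-D3(BJ)/def2-SVP in the gas phase. The next kind of energy brings an 18.7 kcal/mol barrier in enthalpy above the separated molecules at ωB97M-V/def2-TZVP//B3LYP-D3(BJ)/def2-SVP in the gas phase. The step then shows a 31.0 kcal/mol barrier in free energy (harmonic, 1 atm) above the separated molecules at ωB97M-V/def2-TZVP//B3LYP-D3(BJ)/def2-SVP in the gas phase. A separate treatment of the low modes gives a 32.3 kcal/mol barrier in free energy (low modes after Grimme, 1 atm) above the separated molecules at ωB97M-V/def2-TZVP//B3LYP-D3(BJ)/def2-SVP in the gas phase.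

One choice remains within the free energies. The standard state of a free energy is the reference concentration or pressure at which every dissolved species is taken to stand. On the other reference, the harmonic treatment gives a 29.1 kcal/mol barrier in free energy (harmonic, 1 M) above the separated molecules at ωB97M-V/def2-TZVP//B3LYP-D3(BJ)/def2-SVP in the gas phase. The treatment of the low modes on that reference gives a 30.4 kcal/mol barrier in free energy (low modes after Grimme, 1 M) above the separated molecules at ωB97M-V/def2-TZVP//B3LYP-D3(BJ)/def2-SVP in the gas phase.

The starting point is a choice as well. The two partners can be taken apart as separated molecules, or they can be taken as the complex at the reactant end of the path, and that minimum is a zero of its own. From that minimum, the climb comes to a 26.7 kcal/mol barrier in electronic energy above the complex of the two partners at ωB97M-V/def2-TZVP//B3LYP-D3(BJ)/def2-SVP in the gas phase. The same saddle point carries a 28.0 kcal/mol barrier in free energy (low modes after Grimme, 1 atm) above the complex of the two partners at ωB97M-V/def2-TZVP//B3LYP-D3(BJ)/def2-SVP in the gas phase.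

How far apart do the two zeros lie? Counted from the complex of the two partners the barrier in electronic energy at B3LYP-D3(BJ)/def2-SVP in the gas phase is 9.6 kcal/mol higher than counted from the separated molecules. The depth of the complex is no sharp number here: in a double-zeta basis close partners borrow each other's basis functions, and that lowers both the complex and the transition state by a few kcal/mol against the separated molecules.

Where does the step lead? The path has a reaction energy of -32.1 kcal/mol in electronic energy between the minima at the two ends of the path at B3LYP-D3(BJ)/def2-SVP in the gas phase. The step has a reaction energy of -36.4 kcal/mol in electronic energy between the minima at the two ends of the path at ωB97M-V/def2-TZVP//B3LYP-D3(BJ)/def2-SVP in the gas phase.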